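Question: how high is the barrier for closing `[H]/[N:8]=[C:7](\C)[CH:9]=[C:5]=C(C)C` to the four-membered ring `CC1=CC(=C(C)C)N1`, how long is the new bond at the saddle point, and where along the path does that saddle point lie?

The forecaster could see the two structures, the list of bonds that change, the method and the medium. No energy, no distance and no bond order from the calculation was available to it.

The drawn structures already tell the following. N8 is the imine nitrogen, doubly bonded to C7, which carries a methyl group. C7 is singly bonded to C9, and C9 is doubly bonded to C5, the middle carbon of an allene whose outer end carries two methyl groups. In the product N8-C5 forms, so a ring of four atoms closes. C9-C5 drops to a single bond, C7-C9 rises to a double bond, and C7-N8 drops to a single bond. The double bond from C5 to the dimethyl-bearing carbon stays outside the ring.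

The forecaster reasoned that a closure to a four-membered ring would be intrinsically costly. It reasoned that the two ends would have to twist to reach overlap while the chain between them would have to bend sharply. The forecaster thought the allene should ease this somewhat, since its middle carbon would bring a second, perpendicular set of orbitals. The methyl groups were expected to change the picture hardly at all. The forecaster argued that a small ring bought with an open conjugated chain should give no energy back or cost some, so that the saddle point would lie past the midpoint. It pictured a ring largely closed, and it expected the new bond to be still noticeably stretched there.

Now the calculation, geometry before energy. It gives N8-C5 measuring 2.00 Å at the transition state, against N8-C5 measuring 1.46 Å at the product end of the path. For what comes next, charges are IAO charges and bond orders are Wiberg bond orders in the IAO basis, at B3LYP-D3(BJ)/def2-SVP. The saddle point shows a bond order of 0.51 for N8-C5 at the transition state, and N8-C5 has covered 47% of the way to its product bond order. The three ring bonds that shift come out with a bond order of 1.44 for C9-C5, a bond order of 1.31 for C7-C9 and a bond order of 1.50 for C7-N8. On the course of the path, the path runs in one stage.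

A convention for the energies: unless something else is named, an energy here is an electronic energy at ωB97M-V/def2-TZVP on geometries from B3LYP-D3(BJ)/def2-SVP in the gas phase, and a barrier is counted from the minimum at the reactant end of the path. The calculation gives a 35.9 kcal/mol barrier in electronic energy above the minimum at the reactant end of the path at ωB97M-V/def2-TZVP//B3LYP-D3(BJ)/def2-SVP in the gas phase. Across the whole step it gives a reaction energy of 3.0 kcal/mol in electronic energy between the minima at the two ends of the path at ωB97M-V/def2-TZVP//B3LYP-D3(BJ)/def2-SVP in the gas phase.

On the height of the climb: the blind forecast of 34.0 kcal/mol for the barrier in electronic energy above the minimum at the reactant end of the path at ωB97M-V/def2-TZVP//B3LYP-D3(BJ)/def2-SVP in the gas phase came out 1.9 kcal/mol too low, which counts as a hit. On the new bond: the blind forecast of 2.05 Å for N8-C5 at the transition state came out 0.05 Å too long, which counts as a hit. On the place of the saddle point along the path: the blind forecast that the transition state would be late does not hold: this is a central transition state.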